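The bonds at issue in `C[C@@H]1[C@@H](C=O)[C@@H:9]2[N:4]=[N:7][C@H:5]1[CH:3]=[N:1]2>>C[C@@H]1[C@@H](C=O)[CH:9]=[N:1][CH:3]=[CH:5]1.[N:7]#[N:4]` are C5-N7 and N4-C9: these two have to break, and no pair of atoms that stands apart in the reactant has to be joined.

As drawn, from left to right, this step is a retro-Diels-Alder loss of dinitrogen from the bicyclic adduct of an azine and an alkene.

The reactant, `C[C@@H]1[C@@H](C=O)[C@@H:9]2[N:4]=[N:7][C@H:5]1[CH:3]=[N:1]2`, has two bridgehead carbons, C5 and C9, linked by three bridges of two atoms each. The first bridge is the nitrogen pair, joined by a double bond, with N7 on C5 and N4 on C9. The second is the pair C3 and N1, also joined by a double bond, with C3 on C5 and N1 on C9. The third bridge consists of two saturated ring carbons that carry no labels. The one bonded to C5 bears a methyl group, and the one bonded to C9 bears a formyl group.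

The reacting atoms C5 and C9 themselves carry one hydrogen each and no other group. The methyl and formyl groups stand on their immediate neighbours. The surroundings of the two breaking bonds differ as drawn. C5 has two carbon neighbours besides N7, namely C3 and the methyl-bearing carbon. C9 has one nitrogen and one carbon neighbour besides N4, namely N1 and the formyl-bearing carbon.

The bridge of N4 and N7 leaves as dinitrogen, `[N:7]#[N:4]`. N7-N4 rises to a triple bond. What remains is a six-membered ring of one nitrogen and five carbons, `C[C@@H]1[C@@H](C=O)[CH:9]=[N:1][CH:3]=[CH:5]1`. In this ring C5-C3 rises to a double bond and C9-N1 rises to a double bond, while N1-C3 drops to a single bond. The ring thus carries the chain C9, N1, C3, C5, with a double bond at each end of it.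

The two saturated carbons keep the bonds they have in the reactant. The formyl group stays on its ring carbon, which now stands next to the carbon-nitrogen double bond at C9. The methyl group stays on its ring carbon, which now stands next to the carbon-carbon double bond at C5. The drawn structures describe these two ends of the path and nothing between them.

How far a bond has come means the share that it has made of its change in Wiberg bond order between the path's two ends; energies are electronic, at B3LYP-D3(BJ)/def2-SVP, in the gas phase, counted from the minimum at the reactant end of the path. This step's barrier is 8.0 kcal/mol and its reaction energy -31.9 kcal/mol. The saddle point has C5-N7 at 1.86 Å (bond order 0.56) and N4-C9 at 1.81 Å (bond order 0.58). On the mean the two breaking bonds have come 39% of their way at the saddle point; the 376 steps of its class computed alike show a median of 39%, eight of ten between 36% and 42%: this step lies inside that span. Of these steps the half with a reaction energy of -35.3 kcal/mol or under has its saddle points at a median of 38%, the other half at 39%: within a point of each other: in this class the two halves do not part; this step is of the less downhill half. Three classes, computed alike and ordered by their median reaction energies, each with that median and, behind it, the median of how far the bonds have come at its saddle points: this step's own class, 376 steps: -35.3 kcal/mol, 39%; 181 steps of the kind a Diels-Alder reaction of a 2-pyrone with an alkene: -14.4 kcal/mol, 40%; 218 steps of the kind a [1,5]-sigmatropic shift of a silyl group around a cyclopentadiene ring: +1.8 kcal/mol, 51%. Within 3 points of the median of this step's class: there lie eight of ten or more of its steps, and so much a next step of the class has to allow for. At the more reliable ωB97M-V/def2-TZVP the median reaction energy for the Diels-Alder reaction of a 2-pyrone with an alkene would be about -21 kcal/mol in place of -14.4 kcal/mol.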